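What does the transition state of this step look like, and how close could someone come to it from the structures alone?

Let us begin with what the forecaster could see, and what not. The forecaster could see the structures, the bonds that change, the level and the medium; it could see no number of the calculation. Here is the step as drawn: `C1CO[B:2]([CH2:1][CH:7]=[CH2:3])O1.N#C[C:8](C#N)=[O:6]>>N#C[C:8](C#N)([CH2:3][CH:7]=[CH2:1])[O:6][B:2]1OCCO1`. As drawn, from left to right, this step is an allylboration of a ketone with two like groups, in which the allyl group passes to the carbonyl carbon over a ring of six as boron passes to oxygen, giving a boron alkoxide. Partner A is `[CH2:3]=[CH:7][CH2:1][B:2]1OCCO1`, which bears C1, B2, C3 and C7, and partner B is `N#C[C:8](=[O:6])C#N`, which bears O6 and C8.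

Read the drawing slowly. In partner A, boron is part of a ring of five atoms with two oxygens and two carbons, and it carries the allyl group through C1, with C7 next and C3 at the alkene end. In partner B, C8 carries the carbonyl oxygen O6 and two cyano groups. Going from left to right, C3-C8 forms and B2-O6 forms, while C1-B2 breaks. In the same step C7-C1 rises to a double bond, C3-C7 drops to a single bond and O6-C8 drops to a single bond.

Now follow the forecaster. The forecaster reasoned that the two cyano groups would pull electron density out of the carbonyl carbon and make C8 an unusually good acceptor. It reasoned that O6 would stay basic enough to bind the empty orbital on boron. The forecaster expected a strongly downhill step from so electrophilic a carbonyl. It thought that the boat form of the ring would add a penalty on top of the intrinsic barrier. The forecaster concluded that the transition state should be early, with B2-O6 partly formed and C1-B2 slightly stretched. From there it guessed a figure for the barrier and a length each for B2-O6 and C1-B2.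

Now we can turn to the calculation. At the transition state the reacting atoms C1, B2, O6, C8, C3 and C7 form a ring of six in the boat form, and the path has a single stage.

For the energies, the level is ωB97X-D/def2-TZVP//B3LYP-D3(BJ)/def2-SVP in the gas phase and the energies are given in electronic energy, unless something else is named; a barrier is counted from the separated molecules. The climb divides into the distortion of each partner and the interaction between them: the 33.8 kcal/mol of electronic energy to distort partner A, the 7.8 kcal/mol of electronic energy to distort partner B and the electronic interaction energy of -38.1 kcal/mol between them add up to the barrier of 3.5 kcal/mol in electronic energy above the separated molecules at B3LYP-D3(BJ)/def2-SVP in the gas phase. The height of the step comes out as a 14.4 kcal/mol barrier in electronic energy above the separated molecules at ωB97X-D/def2-TZVP//B3LYP-D3(BJ)/def2-SVP in the gas phase. The blind forecast of 9.0 kcal/mol for the barrier in electronic energy above the separated molecules at ωB97X-D/def2-TZVP//B3LYP-D3(BJ)/def2-SVP in the gas phase came out 5.4 kcal/mol too low.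

The geometry comes next. Take the bond from boron to the allyl carbon, which has a C1-B2 distance of 1.57 Å at the reactant end of the path and a C1-B2 distance of 1.75 Å at the transition state. The forecast of 1.68 Å for C1-B2 came out 0.07 Å too short, which counts as a hit. The oxygen side of the ring has a B2-O6 distance of 1.37 Å at the product end of the path and a B2-O6 distance of 1.59 Å at the transition state. The forecast of 1.70 Å for B2-O6 came out 0.11 Å too long, which counts as a hit. The third bond of the set has a C3-C8 distance of 1.56 Å at the product end of the path and a C3-C8 distance of 2.45 Å at the transition state.

The motion across the saddle point is worth a look too. The structure there has a single imaginary frequency of 193i cm-1, and C3-C8 makes up 63% of the stretching of the three forming and breaking bonds in the imaginary mode. B2-O6 makes up 19% of the stretching of the three forming and breaking bonds in the imaginary mode, and C1-B2 makes up 18% of the stretching of the three forming and breaking bonds in the imaginary mode.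

Before we speak of electrons and bonds, one convention: by bond order is meant the Wiberg bond order in the IAO basis, by charge the IAO charge, at B3LYP-D3(BJ)/def2-SVP. Between the frontier orbitals of the separate molecules, the gap from the HOMO of partner B to the LUMO of partner A at B3LYP-D3(BJ)/def2-SVP, 10.4 eV, is larger than the gap from the HOMO of partner A to the LUMO of partner B at B3LYP-D3(BJ)/def2-SVP, 2.5 eV. Across the two partners, partner A has given up 0.13 e of charge at the transition state, and partner B has taken up 0.13 e of charge at the transition state. The bond order of C3-C8 at the transition state, 0.23, is smaller than that of B2-O6, 0.64.

How far have the bonds come, then? B2-O6 stands at 59% of its change in bond order at the transition state, while C1-B2 stands at 33% of its change in bond order. C3-C8 stands at 23% of its change in bond order, and the three forming and breaking bonds have made 38% of their change in bond order on average. The blind forecast that the transition state would be early holds: this is an early transition state.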